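`C[S@:8](=[O:3])[C:6](C)(C)[CH2:2]C1CCC1`

Which bonds have to be made and broken among H2, O3, C2, C6 and S8? Look at the reaction as drawn: `C[S@:8](=[O:3])[C:6](C)(C)[CH2:2]C1CCC1>>C[S:8][OH:3].C[C:6](C)=[CH:2]C1CCC1`. The step drawn here, read from left to right, is a sulfoxide syn elimination. One bond forms, H2-O3, and two break, H2-C2 and C6-S8.

What is the reactant? It is a single molecule, `C[S@:8](=[O:3])[C:6](C)(C)[CH2:2]C1CCC1`. Its sulfur, S8, is a stereocentre as drawn and carries a methyl group, a double bond to O3, and C6. What sits at C6? You find two methyl groups, S8 and C2. C2 is a methylene carbon, and it bears H2, a second hydrogen and a cyclobutyl group, which is a four-membered carbon ring. Trace the atoms along their bonds and you get an open chain in the reactant: H2, C2, C6, S8, O3.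

What comes out? You get two molecules. In `C[S:8][OH:3]`, O3 now bears the former H2 and a single bond to S8, and S8 has lost C6. In `C[C:6](C)=[CH:2]C1CCC1`, C2-C6 rises to a double bond, and C2 now bears one hydrogen.

The class here is one where one molecule passes through the saddle point; the barriers stand above the reactant at its lowest located minimum, and B3LYP-D3(BJ)/def2-SVP supplied energies, geometries and harmonic frequencies, for an ideal gas at 298.15 K and 1 atm. To the electronic barrier are added the changes in zero-point energy and thermal enthalpy and the entropy term, which is minus the temperature times the change in entropy. This step's barrier goes from 22.6 kcal/mol in electronic energy to 18.0 kcal/mol in free energy: by -4.6 kcal/mol. A lone molecule gives up neither its translation nor much of its rotation on the way up, so the entropy term stays small: -0.6 kcal/mol. With 127 of the class's steps counted the median correction is -4.1 kcal/mol; four in five range from -5.0 kcal/mol to -3.4 kcal/mol; the step told here lies inside that range. Take 4.1 kcal/mol off a further step's electronic barrier to estimate its barrier in free energy; of the class's counted steps at least four in five lay within the margin, 0.9 kcal/mol. Checked on this step itself: 18.5 kcal/mol from the rule, 18.0 kcal/mol from the calculation, a distance of 0.5 kcal/mol, inside the margin. B3LYP-D3(BJ)/def2-SVP puts this step's electronic barrier too low: on the same geometries ωB97M-V/def2-TZVP gives 34.7 kcal/mol.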